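Two molecules start every path here: `CC/[CH:6]=[N+:7](\C)[CH2-:9]`, with a formal positive charge on N7 and a formal negative charge on C9, and `CO[C:5](C)=[CH2:1]`, whose C5 carries a methyl group and a methoxy group while C1 is a methylene end. C6 carries an ethyl group, N7 a methyl group, and C9 is a methylene end. The atoms C6, N7 and C9 bind across the two alkene carbons, and a five-membered ring closes. What differs is which end meets which carbon. In one pairing, drawn for the exo case as `CC/[CH:6]=[N+:7](\C)[CH2-:9].CO[C:5](C)=[CH2:1]>>CC[C@@H:6]1[N:7](C)[CH2:9][C@:5](C)(OC)[CH2:1]1`, C6-C1 and C9-C5 form, and the substituted carbons C6 and C5 stand apart in the ring of `CC[C@H]1C[C@@](C)(OC)CN1C`. In the other pairing, drawn for the exo case as `CC/[CH:6]=[N+:7](\C)[CH2-:9].CO[C:5](C)=[CH2:1]>>CC[C@@H:6]1[N:7](C)[CH2:9][CH2:1][C@:5]1(C)OC`, C6-C5 and C9-C1 form, and the substituted carbons are bonded to each other in `CC[C@@H:6]1[N:7](C)[CH2:9][CH2:1][C@:5]1(C)OC`. In every path C1-C5 and C6-N7 each drop to a single bond. C5 keeps its methyl and methoxy groups, C6 keeps its ethyl group, and N7 becomes a neutral ring nitrogen bearing its methyl group. Each pairing also goes by two names, exo and endo, with the methyl group on the alkene as the reference group. The endo paths lead to `CC[C@@H:6]1[CH2:1][C@@:5](C)(OC)[CH2:9][N:7]1C` with the substituted carbons apart and to `CC[C@@H:6]1[N:7](C)[CH2:9][CH2:1][C@@:5]1(C)OC` with them bonded. C5 and C6 are stereocentres in each product, and the four drawn products are distinct structures.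

Three questions stand open. How long are the forming bonds at each transition state? Are the two new bonds of a path equally long? How high is each barrier?

On the progress of the new bonds, bond orders are Wiberg bond orders in the IAO basis, at B3LYP-D3(BJ)/def2-SVP. Taking the optimised structures one at a time, the calculation has 2.45 Å for C6-C1 and 2.55 Å for C9-C5 at the transition state of the exo substituted carbons apart path. On average the two forming bonds stand at 22% of their change in bond order. Next comes 2.48 Å for C6-C5 and 2.53 Å for C9-C1 at the transition state of the exo substituted carbons bonded path. On average the two forming bonds stand at 22% of their change in bond order. Among the endo structures, one has 2.45 Å for C6-C1 and 2.43 Å for C9-C5 at the transition state of the endo substituted carbons apart path. On average the two forming bonds stand at 26% of their change in bond order. The other has 2.44 Å for C6-C5 and 2.43 Å for C9-C1 at the transition state of the endo substituted carbons bonded path. On average the two forming bonds stand at 27% of their change in bond order.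

With the four geometries in hand, the question of height comes up. The setting, unless another is named: electronic energy, ωB97M-V/def2-TZVP//B3LYP-D3(BJ)/def2-SVP, the gas phase, with a barrier measured from the separated molecules. The calculation arranges the four paths, in rising order of the barrier in electronic energy above the separated molecules at ωB97M-V/def2-TZVP//B3LYP-D3(BJ)/def2-SVP in the gas phase: the endo substituted carbons bonded path, 3.5 kcal/mol, and the exo substituted carbons apart path, 3.5 kcal/mol, and the exo substituted carbons bonded path, 3.7 kcal/mol, and the endo substituted carbons apart path, 3.8 kcal/mol, about the same. The barrier in electronic energy above the separated molecules at ωB97M-V/def2-TZVP//B3LYP-D3(BJ)/def2-SVP in the gas phase of the exo substituted carbons apart path and that of the endo substituted carbons bonded path lie 0.0 kcal/mol apart, which counts as about the same. For this pair, the exo substituted carbons apart path and the endo substituted carbons bonded path lie too close to name a winner. The two remaining gaps complete the comparison: the barrier in electronic energy above the separated molecules at ωB97M-V/def2-TZVP//B3LYP-D3(BJ)/def2-SVP in the gas phase of the exo substituted carbons apart path and that of the exo substituted carbons bonded path lie 0.2 kcal/mol apart, which counts as about the same, and the barrier in electronic energy above the separated molecules at ωB97M-V/def2-TZVP//B3LYP-D3(BJ)/def2-SVP in the gas phase of the exo substituted carbons apart path and that of the endo substituted carbons apart path lie 0.3 kcal/mol apart, which counts as about the same.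

Where do the four transition states differ? The lengths of the two new bonds are the place to look. In the exo pair, C9-C5 at the transition state of the exo substituted carbons apart path, 2.55 Å, is longer than C6-C1, 2.45 Å, and C9-C1 at the transition state of the exo substituted carbons bonded path, 2.53 Å, is longer than C6-C5, 2.48 Å. In the endo pair, C6-C1 at the transition state of the endo substituted carbons apart path, 2.45 Å, and C9-C5, 2.43 Å, are about the same, and C6-C5 at the transition state of the endo substituted carbons bonded path, 2.44 Å, and C9-C1, 2.43 Å, are about the same. How do the new bonds compare in bond order? For the exo pair, C6-C1 and C9-C5 are about equally far along at the transition state of the exo substituted carbons apart path, and C9-C1 and C6-C5 are about equally far along at the transition state of the exo substituted carbons bonded path. For the endo pair, at the transition state of the endo substituted carbons apart path, C9-C5 and C6-C1 are about equally far along, and at the transition state of the endo substituted carbons bonded path, C9-C1 and C6-C5 are about equally far along. The exo structures show a synchronicity of 0.98 at the transition state of the exo substituted carbons apart path and a synchronicity of 0.98 at the transition state of the exo substituted carbons bonded path. The endo structures show a synchronicity of 0.99 at the transition state of the endo substituted carbons apart path and a synchronicity of 0.96 at the transition state of the endo substituted carbons bonded path. As for the place of the saddle point along the way, the transition state is early in all four paths. The four closed rings remain to be set side by side, in rising order of the reaction energy in electronic energy between the separate, relaxed molecules of the two sides at ωB97M-V/def2-TZVP//B3LYP-D3(BJ)/def2-SVP in the gas phase: the endo substituted carbons apart path, -72.7 kcal/mol; the exo substituted carbons apart path, -71.6 kcal/mol, and the endo substituted carbons bonded path, -71.4 kcal/mol, about the same; the exo substituted carbons bonded path, -70.1 kcal/mol.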